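Let us start with what has to be made: two new bonds, each running from one end of the nitrogen chain of the azide `COC(=O)[N:8]=[N+:9]=[N-:3]` to one end of the triple bond of the alkyne `c1coc(C[C:7]#[CH:1])n1`. On the nitrogen side we have N8, which carries the ester group, and the terminal N3. On the carbon side we have C7, which carries the methylene and its oxazole ring, and C1, the terminal carbon with its hydrogen. Nothing has to break outright: C7-C1 is a triple bond in the alkyne and a ring bond in the product, and N9-N3 is a double bond in the azide and a ring bond in the product.

There are two ways to pair these atoms. One joins N8 to C7 and N3 to C1, the substituted carbon at substituted nitrogen path: `COC(=O)[N:8]=[N+:9]=[N-:3].c1coc(C[C:7]#[CH:1])n1>>COC(=O)[n:8]1[n:9][n:3][cH:1][c:7]1Cc1ncco1`. In its product, `COC(=O)[n:8]1[n:9][n:3][cH:1][c:7]1Cc1ncco1`, N8 and C7 are directly bonded. The other joins N8 to C1 and N3 to C7, the substituted carbon at terminal nitrogen path: `COC(=O)[N:8]=[N+:9]=[N-:3].c1coc(C[C:7]#[CH:1])n1>>COC(=O)[n:8]1[n:9][n:3][c:7](Cc2ncco2)[cH:1]1`. In its product, `COC(=O)[n:8]1[cH:1][c:7](Cc2ncco2)[n:3][n:9]1`, C1 stands between N8 and C7. Either way we end with a five-membered ring of three nitrogens and two carbons.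

What do we want to know? How high is each barrier? How far have the new bonds come at each saddle point, and how evenly? What separates the two products in energy?

We begin with the pairing of N8 and C7, and we look at the two forming bonds in the optimised structure. There, N8-C7 at the transition state of the substituted carbon at substituted nitrogen path, 2.23 Å, is longer than N3-C1, 2.11 Å. Now we swap the carbons on the board and pair N8 with C1. This time, N8-C1 at the transition state of the substituted carbon at terminal nitrogen path, 2.20 Å, and N3-C7, 2.17 Å, are about the same.

Now for the heights. The setting, unless another is named: electronic energy, ωB97M-V/def2-TZVP//B3LYP-D3(BJ)/def2-SVP, the gas phase, with a barrier measured from the separated molecules. With both paths on the board, from the substituted carbon at terminal nitrogen path to the substituted carbon at substituted nitrogen path the barrier in electronic energy above the separated molecules at ωB97M-V/def2-TZVP//B3LYP-D3(BJ)/def2-SVP in the gas phase goes down by 1.6 kcal/mol, from 20.4 kcal/mol to 18.8 kcal/mol. For our fork, the substituted carbon at substituted nitrogen path is favoured over the substituted carbon at terminal nitrogen path, of the paths computed.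

What separates the two saddle points? We take progress in the forming bonds as the next question. By bond order is meant the Wiberg bond order in the IAO basis, at B3LYP-D3(BJ)/def2-SVP. On that measure, the mean share of their change in bond order that the two forming bonds have made at the transition state of the substituted carbon at terminal nitrogen path, 23%, and that at the transition state of the substituted carbon at substituted nitrogen path, 23%, are about the same. How evenly is that progress shared between the two bonds? The synchronicity at the transition state of the substituted carbon at terminal nitrogen path, 0.98, is larger than that at the transition state of the substituted carbon at substituted nitrogen path, 0.89. And bond by bond in the second pairing? N3-C7 and N8-C1 are about equally far along at the transition state of the substituted carbon at terminal nitrogen path. Where along the way do the saddle points stand? The transition state is early in both paths.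

What about the products? The reaction energy in electronic energy between the separate, relaxed molecules of the two sides at ωB97M-V/def2-TZVP//B3LYP-D3(BJ)/def2-SVP in the gas phase on the substituted carbon at terminal nitrogen path, -69.5 kcal/mol, and that on the substituted carbon at substituted nitrogen path, -68.6 kcal/mol, are about the same.

One more pair of barriers goes on the board, for us to set beside the pair we already have: the barrier in electronic energy above the separated molecules at B3LYP-D3(BJ)/def2-SVP in the gas phase on the substituted carbon at substituted nitrogen path, 11.5 kcal/mol, is lower than that on the substituted carbon at terminal nitrogen path, 13.6 kcal/mol.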